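The groups on the reacting atoms can be read straight off the drawing: `C/[N+:7]([CH2-:2])=[CH:1]\C.CC(C)[C:9]#[C:6]C>>CC(C)[C:9]1=[C:6](C)[CH2:2][N:7](C)[C@H:1]1C`. C1 carries a methyl group and a hydrogen, C2 is a bare methylene end, and N7 between them carries a methyl group and the positive charge. On the triple bond, C9 carries an isopropyl group and C6 a methyl group. Two bonds form, C1-C9 and C2-C6, and the product ring holds five atoms. C1-N7 drops to a single bond and C9-C6 drops to a double bond.

As drawn, from left to right, this step is a 1,3-dipolar cycloaddition of an azomethine ylide to an alkyne.

Partner A is `[CH2-:2]/[N+:7](C)=[CH:1]/C`, which bears C1, C2 and N7, and partner B is `C[C:6]#[C:9]C(C)C`, which bears C6 and C9. Wherever bonds come up below, the bond orders are of Wiberg's kind, in the IAO basis, at B3LYP-D3(BJ)/def2-SVP.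

The forecaster reasoned that partner A had only alkyl groups on its ends, so its frontier orbitals should lie high. The forecaster thought partner B would offer no low-lying acceptor orbital because it carried only a methyl and an isopropyl group. It concluded that this lack would push the barrier up. The forecaster expected the two new bonds to be unequal. It reasoned that C2 and C6 would meet with little resistance because each had so little on it. It argued that the methyl group on C1 and the isopropyl group on C9 would hold that pair apart. The forecaster concluded that C2-C6 should be the short contact at the transition state and C1-C9 the stretched one. It expected C2-C6 to be further along than C1-C9.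

Now the transition state itself. The optimised structure has 2.59 Å for C1-C9 and 2.51 Å for C2-C6 at the transition state. The forecast of 2.45 Å for C1-C9 proved 0.14 Å too short, which counts as a hit. On the second contact, the forecast of 2.20 Å for C2-C6 proved 0.31 Å too short. The finished ring has a C1-C9 distance of 1.54 Å at the product end of the path and a C2-C6 distance of 1.52 Å.

How far have the bonds moved at that point? The calculation shows C1-C9 with a bond order of 0.17 at the transition state and C2-C6 with a bond order of 0.19. Alongside them stand C1-N7 with a bond order of 1.35, C2-N7 with a bond order of 1.32 and C9-C6 with a bond order of 2.60. On average the two forming bonds stand at 18% of their change in bond order, and the transition state is early. As for the balance between the new bonds, the blind forecast that C2-C6 would be further along than C1-C9 at the transition state does not hold: at the transition state, C2-C6 and C1-C9 are about equally far along. Along the path the bonds change in one stage.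

Next come the energies: unless something else is named, an energy here is an electronic energy at ωB97M-V/def2-TZVP on geometries from B3LYP-D3(BJ)/def2-SVP in the gas phase and a barrier is counted from the complex of the two partners. Which frontier pairing sits closer? The gap from the HOMO of partner B to the LUMO of partner A at B3LYP-D3(BJ)/def2-SVP, 6.9 eV, is larger than the gap from the HOMO of partner A to the LUMO of partner B at B3LYP-D3(BJ)/def2-SVP, 5.1 eV.

What does it cost to bend each partner into shape? The electronic distortion energy of partner B at B3LYP-D3(BJ)/def2-SVP in the gas phase, 7.6 kcal/mol, is larger than that of partner A, 3.8 kcal/mol. Once bent, the pair meets with an electronic interaction energy of -12.6 kcal/mol between the two distorted partners at the transition state at B3LYP-D3(BJ)/def2-SVP in the gas phase.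

How high is the climb? The path passes over a 5.6 kcal/mol barrier at ωB97M-V/def2-TZVP//B3LYP-D3(BJ)/def2-SVP in the gas phase, in electronic energy, above the complex of the two partners. The blind forecast of 12.0 kcal/mol for the barrier in electronic energy above the complex of the two partners at ωB97M-V/def2-TZVP//B3LYP-D3(BJ)/def2-SVP in the gas phase proved 6.4 kcal/mol too high.

The path closes with a reaction energy of -77.9 kcal/mol at ωB97M-V/def2-TZVP//B3LYP-D3(BJ)/def2-SVP in the gas phase, in electronic energy, between the minima at the two ends of the path.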